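Which bonds have to be made and broken between the labelled atoms of `CC(C)O[C:8]1=[CH:5][C@H:7]2O[C@@H:9]1[CH:3]=[CH:2]2>>CC(C)O[C:8]#[CH:5].o1[cH:7][cH:2][cH:3][cH:9]1`?

The step drawn here, read from left to right, is a retro-Diels-Alder loss of an alkyne from a 7-oxanorbornadiene to a furan.

Two bonds break, C7-C5 and C9-C8. No bond forms between atoms that stand apart on the reactant side.

What is the molecule on the left? `CC(C)O[C:8]1=[CH:5][C@@H:7]2[CH:2]=[CH:3][C@H:9]1O2` is one bicyclic molecule: a six-membered carbon ring spanned by a single oxygen bridge. The bridge ends on C7 and C9. The drawing has two carbon-carbon double bonds, C8-C5 and C2-C3.

What stands on the right? There are two separate molecules. `[CH:5]#[C:8]OC(C)C` is the alkyne, built from C8 and C5. `c1ccoc1` is furan, a five-membered ring of the bridge oxygen and four carbons.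

How do the remaining bonds differ between the drawings? C8-C5 rises to a triple bond. C7-C2 and C3-C9 rise to double bonds, and C2-C3 drops to a single bond.

What sits at the reacting carbons? C8 bears the isopropoxy group and C5 bears one hydrogen. The two breaking bonds differ as drawn: C9-C8 ends on the carbon with the isopropoxy group, C7-C5 on the carbon with the hydrogen. C7 and C9 each carry one hydrogen, and both are stereocentres on the left. Furan has none.

Everything here is at B3LYP-D3(BJ)/def2-SVP in the gas phase, the geometries and harmonic frequencies too; in this class one molecule becomes two; both reaction energies are differences between the separate, relaxed molecules of the two sides, product side less reactant side.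

This step's reaction energy is 19.1 kcal/mol in electronic energy and 15.5 kcal/mol with zero-point energy: a correction of -3.6 kcal/mol.

The correction is a change in zero-point energy, the energy that every vibration keeps even at absolute zero: where one molecule splits, some of its vibrations turn into translation and rotation of the two parts, which takes from the product side's zero-point energy.

Taking every class together, over 8,144 computed steps in which one molecule becomes two, none larger than 24 non-hydrogen atoms, the middle one of the corrections is -3.8 kcal/mol; four in five stay between -5.0 kcal/mol and -2.4 kcal/mol; for any such step of a class not counted here: take 3.8 kcal/mol off its electronic reaction energy; margin 1.4 kcal/mol.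

Narrowed to this class (242 counted steps) the median correction is -3.8 kcal/mol and four in five fall between -4.4 kcal/mol and -3.0 kcal/mol; this step lies inside that range.

For a further step of the class: take 3.8 kcal/mol off its electronic reaction energy to obtain the one with zero-point energy; margin 0.8 kcal/mol, as far as that range reaches from the median; what the margin covers is the correction's spread, not the error of a reaction energy.

On this step the coarser rule gives 15.3 kcal/mol against 15.5 kcal/mol computed: 0.2 kcal/mol apart, inside the coarser rule's margin of 1.4 kcal/mol.

With the class known, 19.1 kcal/mol less 3.8 kcal/mol comes to 15.3 kcal/mol, which leaves 0.2 kcal/mol to the computed 15.5 kcal/mol, inside the class's margin of 0.8 kcal/mol; on this step neither rule is the closer.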